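Bonds to make and break in `C[C:8]1=[CH:1][CH2:5][CH:4]=[C:6](c2ccoc2)[CH2:9]1>>C[c:8]1[cH:1][cH:5][cH:4][c:6](-c2ccoc2)[cH:9]1.[H][H]`: H5-H9 is the new one, and H5-C5 and C9-H9 are the two that go. The step drawn here, read from left to right, is a loss of dihydrogen from a cyclohexa-1,4-diene to an arene.

The left side is one molecule, the diene `C[C:8]1=[CH:1][CH2:5][CH:4]=[C:6](c2ccoc2)[CH2:9]1`, a six-membered carbon ring. C5 and C9 are its two methylene carbons, opposite each other across the ring, and each gives up one of its two hydrogens to the new molecule. They carry only hydrogen and ring bonds: the drawing puts a methyl group on C8 and a furan ring on C6, the furan attached through a carbon with no bond to its oxygen. The right side is two molecules, the arene `C[c:8]1[cH:1][cH:5][cH:4][c:6](-c2ccoc2)[cH:9]1` and dihydrogen `[H][H]`. The arene is a benzene ring with the methyl group and the furan ring meta to each other, and C9 is the ring carbon between them. C5-C1, C5-C4, C8-C9 and C9-C6 are drawn single in the diene and gain double-bond character in the arene. C1-C8 and C6-C4 are drawn double in the diene and lose double-bond character in the arene.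

Energies, geometries and harmonic frequencies alike come from B3LYP-D3(BJ)/def2-SVP, gas phase; throughout this class one molecule becomes two; each reaction energy is the difference between the separate, relaxed molecules of the two sides: what the product side has, less what the reactant side has; each species counts as an ideal gas at 1 atm, 298.15 K. In electronic energy the reaction energy is 1.1 kcal/mol, in free energy -14.1 kcal/mol: this step's correction comes to -15.2 kcal/mol. The entropy term alone comes to -9.4 kcal/mol: two molecules move and turn freely where one did, and what was vibration is now free motion; the remaining -5.8 kcal/mol of the correction comes from zero-point energy and thermal enthalpy. Leaving the class aside and counting all 8,144 computed steps in which one molecule becomes two, none larger than 24 non-hydrogen atoms, the median correction is -15.1 kcal/mol, four in five from -17.1 kcal/mol to -13.3 kcal/mol; where no class is known, take 15.1 kcal/mol off the electronic reaction energy and keep a margin of 2.0 kcal/mol. That margin comes from the steps counted, most of which lose a small molecule, and does not hold for every class: many steps that split a molecule take off about 18 kcal/mol. In this class by itself 117 steps are counted: a median correction of -13.8 kcal/mol, with four in five from -15.3 kcal/mol to -13.3 kcal/mol; the step told here stands inside that range. On a further step of the class the estimate of the reaction energy in free energy is its electronic reaction energy less 13.8 kcal/mol, give or take 1.5 kcal/mol, that range's farthest reach from its median; neither margin says how accurate a reaction energy is at this level: each measures the spread of the correction. This step by the coarser rule: -14.0 kcal/mol, against -14.1 kcal/mol from the calculation, a gap of 0.1 kcal/mol, inside that rule's margin of 2.0 kcal/mol. By the class's median, 1.1 kcal/mol less 13.8 kcal/mol, the estimate for this step is -12.7 kcal/mol: a gap of 1.4 kcal/mol to the computed -14.1 kcal/mol, inside the class's margin of 1.5 kcal/mol; here the coarser rule comes nearer.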